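Notes to self on the ring closure of `C[c:7]1o[c:3](N)[c:1](N)[c:9]1C` to `C[C:7]12O[C:3]1(N)[C:1](N)=[C:9]2C`. Start with what sits where. The reactant is a five-membered ring with one oxygen. C3 and C7 are the two carbons next to that oxygen. C3 carries an amino group, C7 a methyl group. C1, the neighbour of C3, carries the second amino group, and C9, the neighbour of C7, carries the second methyl group. Every ring carbon is substituted.

Now the bonds. C3-C7 forms across the ring, so the oxygen ends up in a three-membered ring with C3 and C7, fused to a four-membered carbon ring. C3-C1 drops to a single bond. C1-C9 rises to a double bond. C7-C9 drops to a single bond. The reacting atoms C3 and C7 at the transition state make a ring of three with the bridging oxygen.

What would one expect from the drawings alone? The forecaster reasoned that this is a four-electron closure across the diene part of the ring. It reasoned that the ring tether would force the termini to close in an orbitally disfavoured sense. The forecaster argued that the stabilization of the cyclic conjugated ring would be given up entirely, and that the two small fused rings would make the product costly. The two amino groups were expected to take some energy off the barrier. The forecaster inferred that a strongly uphill step should have a transition state resembling the product, so it expected a late one. The forecaster thought that nothing else would reorganize in a separate event, so it expected a single stage with one barrier.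

Conventions before any number: barriers are counted from the minimum at the reactant end of the path; unless something else is named they are given in electronic energy, in the gas phase, at B3LYP-D3(BJ)/def2-SVP. Also, by bond order is meant the Wiberg bond order in the IAO basis, by charge the IAO charge.

Walk along the path and keep an eye on the distance across the ring between the two carbons next to oxygen. On the way up, 27% into the stretch of the path in which the bonds change, the electronic energy at B3LYP-D3(BJ)/def2-SVP in the gas phase stands at 87.9 kcal/mol above the minimum at the reactant end of the path; C3-C7 is 1.98 Å long (bond order 0.36). Where is the top? The calculation gives the transition state lies at 34% of the stretch of the path in which the bonds change. The climb comes out as a barrier of 88.1 kcal/mol in electronic energy above the minimum at the reactant end of the path at B3LYP-D3(BJ)/def2-SVP in the gas phase. A single-point check on the same geometry gives a barrier of 87.4 kcal/mol in electronic energy above the minimum at the reactant end of the path at ωB97M-V/def2-TZVP//B3LYP-D3(BJ)/def2-SVP in the gas phase. On the height: the blind forecast of 62.0 kcal/mol for the barrier in electronic energy above the minimum at the reactant end of the path at B3LYP-D3(BJ)/def2-SVP in the gas phase came out 26.1 kcal/mol too low.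

On the position of the saddle point: the blind forecast that the transition state would be late does not hold: judged by how far the bond changes have come, the transition state is central.

Next thing to look at is the new bond near the product end, and where the energy stands there. The calculation gives this: 92% into the stretch of the path in which the bonds change, the electronic energy at B3LYP-D3(BJ)/def2-SVP in the gas phase stands at 71.6 kcal/mol above the minimum at the reactant end of the path; C3-C7 is 1.52 Å long (bond order 0.84).

On the shape of the path: the blind forecast that the path would run in one stage holds: the path runs in one stage.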